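In `O=c1o[c:1](-c2ccccc2)[cH:9][cH:2][cH:6]1.OC[C:3]#[CH:5]>>O=C1O[C@@:1]2(c3ccccc3)[CH:9]=[CH:2][C@@H:6]1[C:3](CO)=[CH:5]2`, C1 of the lactone ring carries the phenyl group and is bonded to the ring oxygen, while C6 stands next to the carbonyl carbon. This ring partner, `O=c1[cH:6][cH:2][cH:9][c:1](-c2ccccc2)o1`, is common to both reactions. The alkyne `[CH:5]#[C:3]CO` has the hydroxymethyl group on C3 and hydrogen on C5; in the other member, `[CH:3]#[CH:5]`, hydrogen sits on C3 as well. The varied group stands directly on an atom that gains a bond, and nothing else differs between the two reactions. In both, C6-C3 forms at that carbon and C1-C5 forms at the phenyl-bearing end of the ring. In the product `O=C1O[C@@:1]2(c3ccccc3)[CH:9]=[CH:2][C@@H:6]1[C:3](CO)=[CH:5]2`, C2-C9 rises to a double bond, C3 and C5 are joined by a drawn double bond, and the lactone link remains as a bridge between C1 and C6.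

The forecaster reasoned that the hydroxymethyl group should donate weakly into the triple bond, and that this would make the alkyne a slightly poorer acceptor toward the lactone ring. It reasoned that any substituent on a reacting alkyne carbon should add some cost in reorganisation. The flexible side chain might also reach the lactone carbonyl oxygen and give back part of that penalty. The forecaster concluded that the penalties should outweigh this gain and that the two barriers would be about the same, with the hydrogen member's slightly the lower one.

Throughout, the level is ωB97M-V/def2-TZVP//B3LYP-D3(BJ)/def2-SVP in the gas phase and the energies are given in electronic energy, unless something else is named; a barrier is counted from the separated molecules. The blind forecast that the two barriers would come out about the same does not hold: the barrier in electronic energy above the separated molecules at ωB97M-V/def2-TZVP//B3LYP-D3(BJ)/def2-SVP in the gas phase for the hydroxymethyl member, 21.1 kcal/mol, is lower than that for the hydrogen member, 22.8 kcal/mol. On the size of the gap, the blind forecast of 0.7 kcal/mol for the gap between the two barriers in electronic energy above the separated molecules at ωB97M-V/def2-TZVP//B3LYP-D3(BJ)/def2-SVP in the gas phase came out 1.0 kcal/mol too small. From one member to the other, the barrier in electronic energy above the separated molecules at ωB97M-V/def2-TZVP//B3LYP-D3(BJ)/def2-SVP in the gas phase of the hydroxymethyl member lies 1.7 kcal/mol below that of the hydrogen member.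

For the transition states, the charges are IAO charges and the bond orders are of Wiberg's kind, in the IAO basis, at B3LYP-D3(BJ)/def2-SVP. The varied group stands on C3. The next atom to ask about is C3 itself, which gains the bond to C6. Here the charge on C3 at the transition state of the hydrogen member, -0.18 e, is more negative than that at the transition state of the hydroxymethyl member, -0.03 e. C5 is the alkyne end of C1-C5, and the charge on C5 at the transition state of the hydroxymethyl member, -0.23 e, is more negative than that at the transition state of the hydrogen member, -0.20 e. As for the position on the path, the transition state is early in both members. Taking the two new bonds in turn, at the transition state of the hydrogen member, C6-C3 and C1-C5 are about equally far along. Across the pair, the two members are about the same in the mean share of their change in bond order that the two forming bonds have made, the charge on C6, the charge on C1 and the synchronicity, all at the transition state.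

For the products, the reaction energy in electronic energy between the separate, relaxed molecules of the two sides at ωB97M-V/def2-TZVP//B3LYP-D3(BJ)/def2-SVP in the gas phase for the hydroxymethyl member, -38.2 kcal/mol, is lower than that for the hydrogen member, -36.6 kcal/mol. Returning to the barriers, the barrier in electronic energy above the separated molecules at B3LYP-D3(BJ)/def2-SVP in the gas phase for the hydrogen member, 19.8 kcal/mol, is higher than that for the hydroxymethyl member, 18.0 kcal/mol.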